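The bonds to be made and broken stand between the labelled atoms of `Cc1ccc([N:9]=[N+:2]=[N-:1])cc1.C[C:7]1=[CH:6]C1>>Cc1ccc([N:9]2[N:2]=[N:1][C@H:6]3C[C@@:7]23C)cc1`. As drawn, from left to right, this step is a 1,3-dipolar cycloaddition of an azide to an alkene. The azide `Cc1ccc([N:9]=[N+:2]=[N-:1])cc1` is a chain of three nitrogen atoms on a benzene ring, and that ring carries a methyl group para to the chain. N9 is the nitrogen atom bonded to the ring carbon, N2 is the middle nitrogen atom with a formal positive charge, and N1 is the terminal nitrogen atom with a formal negative charge. As drawn, N9 is double-bonded to N2, N2 is double-bonded to N1, and N1 carries no substituent. The alkene `C[C:7]1=[CH:6]C1` is a three-membered carbon ring: C7 and C6 are joined by the double bond, and a methylene carbon is bonded to both of them. C7 carries a methyl group, and C6 carries one hydrogen atom. Two bonds form, N9-C7 and N1-C6. All atoms of both molecules stay in the product, and no bond is broken outright. C7-C6 drops to a single bond, and N9-N2 drops to a single bond. N2-N1 is drawn as a double bond on both sides of the arrow. At the saddle point the reacting atoms N9, N2, N1, C6 and C7 form a ring of five atoms. The product `Cc1ccc([N:9]2[N:2]=[N:1][C@H:6]3C[C@:7]32C)cc1` holds a new five-membered ring of these atoms, fused at C6-C7 to the three-membered ring, and it carries no formal charge. N9 now bears the aryl group, N2 and C7; C7 bears the methyl group, the methylene carbon, C6 and N9; C6 bears its hydrogen atom, the methylene carbon, C7 and N1. In this class two molecules meet at the saddle point; level, geometries and harmonic frequencies: B3LYP-D3(BJ)/def2-SVP; ideal gases, 298.15 K, 1 atm each; barriers count from the separated molecules. From electronic to Gibbs free energy a barrier adds three changes: zero-point energy, thermal enthalpy, and entropy times minus the temperature. A correction of +13.2 kcal/mol leads from 9.4 kcal/mol in electronic energy to 22.6 kcal/mol in free energy. The entropy term alone comes to +12.9 kcal/mol: at the saddle point two molecules move as one unit, and free motion has turned into vibration. 470 reactions of the class are counted: their median correction is +13.9 kcal/mol, and four of five run from +12.9 kcal/mol to +15.1 kcal/mol; here it lies inside that range. Among these reactions a correction of +13.9 kcal/mol brought the electronic barrier to the one in free energy, within a margin of 1.2 kcal/mol, in at least four cases in five. 9.4 kcal/mol plus 13.9 kcal/mol makes 23.3 kcal/mol; computed: 22.6 kcal/mol; the gap, 0.7 kcal/mol, lies inside the margin.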